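What is the barrier of the step `Fc1cccc([C:5]#[N+:7][O-:4])c1.COC(=O)[C:6]#[C:8]C(F)(F)F>>COC(=O)[c:6]1[o:4][n:7][c:5](-c2cccc(F)c2)[c:8]1C(F)(F)F`, and how far does its number depend on the level of theory and the medium?

In `[O-:4][N+:7]#[C:5]c1cccc(F)c1`, C5 carries a benzene ring with one fluorine atom, and it is joined to N7, which bears O4. In `COC(=O)[C:6]#[C:8]C(F)(F)F`, the triple bond joins C6 and C8; C6 carries the ester group and C8 carries the trifluoromethyl group. Two bonds form, C5-C8 and O4-C6, and in the product they close a ring of five atoms.

The step drawn here, read from left to right, is a 1,3-dipolar cycloaddition of a nitrile oxide to an alkyne.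

The forecaster reasoned that the two groups on the triple bond should make the alkyne a good partner for the nitrile oxide. It thought that forming C5-C8 at the carbon bearing the trifluoromethyl group should push the barrier up, and it reasoned that bending the nitrile oxide should cost energy as well. The forecaster expected a real barrier from these two costs. For the whole step, the forecaster reasoned that two pi bonds should be traded for two new single bonds and a new aromatic ring. It expected the step to release a great deal of energy.

An energy needs a convention before it can be quoted: unless something else is named, an energy here is an electronic energy at ωB97M-V/def2-TZVP on geometries from B3LYP-D3(BJ)/def2-SVP in the gas phase, and a barrier is counted from the separated molecules. For this saddle point the calculation gives a 9.5 kcal/mol barrier in electronic energy above the separated molecules at ωB97M-V/def2-TZVP//B3LYP-D3(BJ)/def2-SVP in the gas phase. On the height of that saddle point, the blind forecast of 12.0 kcal/mol for the barrier in electronic energy above the separated molecules at ωB97M-V/def2-TZVP//B3LYP-D3(BJ)/def2-SVP in the gas phase was 2.5 kcal/mol too high.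

The same structures can be taken to other levels. With the saddle point and the minima on both sides kept as optimised at B3LYP-D3(BJ)/def2-SVP, the barrier in electronic energy above the separated molecules in the gas phase comes to 5.5 kcal/mol at B3LYP-D3(BJ)/def2-SVP, 13.2 kcal/mol at M06-2X/def2-TZVP, 9.1 kcal/mol at ωB97X-D/def2-SVP, 12.9 kcal/mol at ωB97X-D/def2-TZVP and 9.5 kcal/mol at ωB97M-V/def2-TZVP. Each of these levels can also be set against the level of the geometries. For one of them, going from B3LYP-D3(BJ)/def2-SVP to M06-2X/def2-TZVP//B3LYP-D3(BJ)/def2-SVP, in electronic energy in the gas phase, raises the barrier, counted from the separated molecules, by 7.7 kcal/mol. For a second, going from B3LYP-D3(BJ)/def2-SVP to ωB97X-D/def2-SVP//B3LYP-D3(BJ)/def2-SVP, in electronic energy in the gas phase, raises the barrier, counted from the separated molecules, by 3.6 kcal/mol. For a third, going from B3LYP-D3(BJ)/def2-SVP to ωB97X-D/def2-TZVP//B3LYP-D3(BJ)/def2-SVP, in electronic energy in the gas phase, raises the barrier, counted from the separated molecules, by 7.4 kcal/mol.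

Continuum solvent is the last thing varied, and two solvents appear, each through two models. Going from the gas phase to a conductor-like polarizable continuum model of acetonitrile at B3LYP-D3(BJ)/def2-SVP, in electronic energy, raises the barrier, counted from the separated molecules, by 1.2 kcal/mol, and going from the gas phase to the SMD (solvation model based on density) continuum model of acetonitrile at B3LYP-D3(BJ)/def2-SVP, in electronic energy, raises the barrier, counted from the separated molecules, by 1.2 kcal/mol. For the second solvent, going from the gas phase to a conductor-like polarizable continuum model of toluene at B3LYP-D3(BJ)/def2-SVP, in electronic energy, moves the barrier, counted from the separated molecules, by 0.7 kcal/mol, which counts as about the same, and going from the gas phase to the SMD (solvation model based on density) continuum model of toluene at B3LYP-D3(BJ)/def2-SVP, in electronic energy, raises the barrier, counted from the separated molecules, by 1.5 kcal/mol.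

Where the step leads is the remaining question. The step comes with a -72.5 kcal/mol reaction energy in electronic energy between the minima at the two ends of the path at B3LYP-D3(BJ)/def2-SVP in the gas phase. It also comes with a -79.8 kcal/mol reaction energy in electronic energy between the minima at the two ends of the path at ωB97M-V/def2-TZVP//B3LYP-D3(BJ)/def2-SVP in the gas phase. The calculation adds a -87.8 kcal/mol reaction energy in electronic energy between the separate, relaxed molecules of the two sides at ωB97M-V/def2-TZVP//B3LYP-D3(BJ)/def2-SVP in the gas phase. The blind forecast of -75.0 kcal/mol for the reaction energy in electronic energy between the separate, relaxed molecules of the two sides at ωB97M-V/def2-TZVP//B3LYP-D3(BJ)/def2-SVP in the gas phase was 12.8 kcal/mol too high.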